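`[c:6]1(ccc(C)cc1)[C:2]1([CH2:3]CNCc2c(O)cccc2)[CH2:4][CH2:7][O:1][CH2:5][CH2:8]1`

Start with the two groups that share the ring carbon C2. One is a benzene ring, bonded through C6, with a methyl group on its far side. The other is a chain that leaves through C3 and runs through a second methylene carbon to a secondary amine nitrogen. From that nitrogen, another methylene carbon leads to a phenol ring, whose hydroxyl group sits on the ring carbon beside the point of attachment.

Here is the whole molecule: `[c:6]1(ccc(C)cc1)[C:2]1([CH2:3]CNCc2c(O)cccc2)[CH2:4][CH2:7][O:1][CH2:5][CH2:8]1`

Behind coordinates and energies stands OrbMol v2, which is a neural network potential.

What moves here? No bond forms or breaks: this is a tetrahydropyran ring leaving its chair.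

Follow the six-membered ring around its atoms: C2-C4-C7-O1-C5-C8, and back to C2. The oxygen O1 stands across the ring from C2. C4 and C8 flank C2, while C5 and C7 flank the oxygen. All four of these ring carbons are plain methylene groups, which leaves C2 as the only ring atom carrying anything.

You now have the connections, but the drawing leaves the shape open. Which group on C2 stands up from the ring, and which one reaches outward? In the chair, C6 on C2 is axial and C3 on C2 is equatorial. A chair with an axial group need not be the lower of the ring's two chairs.

Where does the ring travel from there? A chair stands at the start and a twist-boat at the end. The total pucker of the ring moves from 0.58 Å through 0.60 Å in the transition structure to 0.79 Å.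

The potential approximates ωB97M-V/def2-TZVPD.

Now for the energies. What does the climb cost you?

Counting starts at the starting form, in gas-phase electronic energy.

Going from the chair to the transition state, the ring crosses a 9.3 kcal/mol barrier.

The barrier comes from a single starting conformer.

And where does the ring settle? The second minimum sits 6.5 kcal/mol above the first. The twist-boat then faces a return barrier of 2.8 kcal/mol.

The step ends before the opposite chair, which was not calculated.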